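The trifluoromethyl member: `C[C:5](=[O:7])[CH:8]=[C:2]=[O:6].FC(F)(F)[C:4]#[CH:1]>>C[c:5]1[o:7][c:4](C(F)(F)F)[cH:1][c:2](=[O:6])[cH:8]1`

The cyclopropyl member: `C[C:5](=[O:7])[CH:8]=[C:2]=[O:6].C1CC1[C:4]#[CH:1]>>C[c:5]1[o:7][c:4](C2CC2)[cH:1][c:2](=[O:6])[cH:8]1`

The pair shown is made of two reactions of a single class: each time, from left to right as drawn, a [4+2] cycloaddition of an alpha-oxoketene with an alkyne to a 4H-pyran-4-one.

The trifluoromethyl member and the cyclopropyl member start from the same alpha-oxoketene. In it, C5 carries a methyl group and a ketone oxygen, O7, and C5 is joined through C8 to the ketene carbon C2, which carries O6. On the left-hand side of each reaction, this ketene stands beside a terminal alkyne, with C4 triple-bonded to C1 and a hydrogen on C1. On the right-hand side of each stands a single cyclic molecule. Its ring has six atoms. In ring order they are O7, C4, C1, C2, C8 and C5.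

In both reactions two bonds form, O7-C4 and C2-C1, and no bond is lost outright. C4-C1 drops to a double bond. O7-C5 and C8-C2 each drop to a single bond, and C5-C8 rises to a double bond.

One group is changed: the trifluoromethyl member has a trifluoromethyl group where the cyclopropyl member has a cyclopropyl group. On the left-hand side this group sits on the alkyne carbon C4, an atom whose bonds change. On the right-hand side it sits on that same atom, now the ring carbon bonded to O7 and C1.

The four numbers rest on the structures optimised in the gas phase; the level B3LYP-D3(BJ)/def2-SVP and electronic energy are common to the four reaction energies; lower means more negative or less positive, and a lower member is named only where the two differ by more than 1.0 kcal/mol; either member's reaction energy is a difference between the separate, relaxed molecules of the two sides: right-hand side less left-hand side.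

The reaction energies in the gas phase are -66.6 kcal/mol (the trifluoromethyl member) and -64.0 kcal/mol (the cyclopropyl member); the two differ by 2.6 kcal/mol, with the trifluoromethyl member the lower.

In a conductor-like polarizable continuum model of acetonitrile the trifluoromethyl member shows a reaction energy of -65.4 kcal/mol, the cyclopropyl member one of -63.6 kcal/mol; the difference comes to 1.8 kcal/mol, and the lower value belongs to the trifluoromethyl member.

Subtracting the trifluoromethyl member's reaction energy from the cyclopropyl member's gives the energy of a formal exchange: the cyclopropyl member's reaction forwards, the trifluoromethyl member's backwards.

The step from the gas phase to the conductor-like model of acetonitrile changes the reaction energy of the trifluoromethyl member by +1.2 kcal/mol and that of the cyclopropyl member by +0.4 kcal/mol; the difference between the two changes by 0.8 kcal/mol, from +2.6 kcal/mol to +1.8 kcal/mol.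

Within the class (335 counted pairs from 231 reactions), signs aside, the median is 0.9 kcal/mol for a reaction energy's shift and 0.4 kcal/mol for a difference's change, and 1.1 kcal/mol bounds the change in eight pairs out of ten; for the 218 pairs that can be ranked in the gas phase, the ranking in the conductor-like model of acetonitrile is the same in 197, reversed in 1 and too close to call in 20; the pairs counted for the class include this pair.

In the case of one more pair from this class, take the difference in the conductor-like model of acetonitrile to be its value in the gas phase: within 1.1 kcal/mol of that value eight times out of ten; the ranking is kept in 197 of 218 ranked pairs; single reaction energies are shifted at least twice as much, 0.9 kcal/mol against 0.4 kcal/mol in the median; agreement between the two settings is counted; the accuracy of the continuum model is a separate matter.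

Carried over unchanged, this pair's difference would be off by 0.8 kcal/mol, within the 1.1 kcal/mol allowed; the trifluoromethyl member stays the lower member, in the gas phase and in the conductor-like model of acetonitrile.

How often such an estimate holds was counted on some computed cases of the class; for further cases it may hold less often.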